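`C[Si](C)(C)C[N+:6]([BH3-:7])=[CH2:9]`

Which groups sit on the reacting atoms? Nitrogen N6 carries three substituents as drawn: a trimethylsilylmethyl group, the boron B7 and the methylene carbon C9, and a double bond joins N6 to C9. B7 bears three hydrogens, one of them named H7, and C9 bears two. N6 has a formal positive charge and B7 a formal negative charge.

The reaction as drawn is `C[Si](C)(C)C[N+:6]([BH3-:7])=[CH2:9]>>C[Si](C)(C)C[N:6]([BH2:7])[CH3:9]`.

The step drawn here, read from left to right, is a hydride shift from boron to carbon in the Lewis adduct of a borane and an imine.

The step starts from the Lewis adduct of the borane and the imine, and the B-N bond stays; the saddle point and the path are computed here for that adduct alone, in the gas phase.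

Which bonds change between the named atoms? B7-H7 breaks and H7-C9 forms, in the same step, and C9-N6 drops to a single bond.

What is new in the product `[BH2:7][N:6]([CH3:9])C[Si](C)(C)C`? C9 now bears three hydrogens, the former H7 among them, as a methyl group on N6; B7 now bears two hydrogens; neither N6 nor B7 has a formal charge.

Gas phase, electronic energies, barriers from the reactant at its lowest located minimum; the geometries come from B3LYP-D3(BJ)/def2-SVP.

Between B3LYP/def2-SVP and B3LYP-D3(BJ)/def2-SVP this step's barrier moves by +1.2 kcal/mol: from 30.5 kcal/mol to 31.7 kcal/mol.

In its class the 108 steps computed alike have a median move of 0.0 kcal/mol; eight of ten moves range from -0.5 kcal/mol to +0.6 kcal/mol: this step lies over the upper end of that span.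

Little comes from the class's median move, 0.0 kcal/mol, so look to the allowance; on a next step computed alike the B3LYP/def2-SVP barrier and the class's median together estimate the barrier that B3LYP-D3(BJ)/def2-SVP would give, allowance 0.6 kcal/mol: in the class itself that held for eight of ten or more of the steps.

If nothing is added, this step's barrier at B3LYP/def2-SVP is 1.2 kcal/mol off the one at B3LYP-D3(BJ)/def2-SVP; counting the median in, the sum is 30.5 kcal/mol, the distance 1.2 kcal/mol: outside the allowance.

This step is one of the 108 steps counted.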